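Student: Two calculations give this step two different barriers, so what do I make of the difference, and what do I allow for on the next step of its kind?

Tutor: Take the drawing as it stands: `CCC[CH2:9]/[CH:3]=[CH:1]\[CH:6]=[CH2:5]>>CCC/[CH:9]=[CH:3]\[CH:1]=[CH:6]/[CH3:5]`. As drawn, from left to right, this step is a [1,5]-sigmatropic hydrogen shift. The reacting atoms are strung along one open chain of carbon and hydrogen, with no ring and no formal charge. C9 is a methylene carbon that bears H9, a second hydrogen and a propyl group, and it is joined to C3. C3 and C1 each carry one hydrogen and are linked by a double bond, drawn cis, with C9 and C6 on the same side of it. C6 carries one hydrogen and is doubly bonded to C5, the methylene end of the molecule. The propyl group is thus the one substituent at the reacting atoms; C3, C1, C6 and C5 bear hydrogen alone. The reactant is an eight-carbon chain with a conjugated diene at one end.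

Now the changes. H9 passes from C9 to C5, the other end of the five reacting carbons: the H9-C9 bond breaks and the H9-C5 bond forms. C9-C3 rises to a double bond, and so does C1-C6. C3-C1 drops to a single bond, and so does C6-C5. No carbon-carbon bond forms or breaks, and the propyl group takes part in none of these changes. In the product C5 is the carbon of a methyl group, C9 bears the propyl group and a single hydrogen, and both new double bonds are drawn cis.

Electronic energies in the gas phase, barriers from the reactant at its lowest located minimum; both levels on geometries from B3LYP-D3(BJ)/def2-SVP. 37.1 kcal/mol at B3LYP-D3(BJ)/def2-SVP, 38.3 kcal/mol at B3LYP-D3(BJ)/def2-TZVP: this step's barrier moves by +1.2 kcal/mol between the two. The 502 steps of its class computed alike show +1.4 kcal/mol in the median for that change, eight of ten between +0.7 kcal/mol and +1.9 kcal/mol: this step lies inside that span. The barrier at B3LYP-D3(BJ)/def2-SVP with the class's median added came within 0.7 kcal/mol of the barrier at B3LYP-D3(BJ)/def2-TZVP in eight of ten or more of these steps: allow for as much on a next step of the class. For this step the sum is 38.5 kcal/mol and the barrier at B3LYP-D3(BJ)/def2-TZVP 38.3 kcal/mol: 0.2 kcal/mol apart, within the allowance.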